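The bonds to make and break, read off the drawing: `C1C[N+:7]([O-:3])=[CH:2]C1.C/[CH:5]=[CH:9]/C>>C[C@@H:5]1[C@H:2]2CCC[N:7]2[O:3][C@H:9]1C`. C2-C5 and O3-C9 are the new bonds. C2-N7 drops to a single bond, and C5-C9 drops to a single bond. On the left, N7 carries the positive charge and O3 the negative one, and the double bond between C2 and N7 lies inside a ring of five atoms. C5 and C9 each bear a methyl group. On the right, the formal charges are gone, and C2, N7, O3, C9 and C5 are linked up in a new ring.

The step drawn here, read from left to right, is a 1,3-dipolar cycloaddition of a nitrone to an alkene.

At the saddle point, the reacting atoms form a ring of five atoms. The saddle point and the minima on both sides were optimised at B3LYP-D3(BJ)/def2-SVP in the gas phase, and every other level here is a single-point energy on those same structures. Open questions for later me: how high is this barrier, how far does its number differ from level to level, and what does the reaction energy read at each one?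

To fix the baseline, here the level is B3LYP-D3(BJ)/def2-SVP in the gas phase, energies are told in electronic energy and a barrier is measured from the separated molecules, save where something else is named.

Shifts come before barriers. The opening entry changes the basis set alone: set against B3LYP-D3(BJ)/def2-SVP, B3LYP-D3(BJ)/def2-TZVP//B3LYP-D3(BJ)/def2-SVP raises the barrier, counted from the separated molecules, by 5.3 kcal/mol; both barriers are in electronic energy in the gas phase. Two levels then share a functional name and differ in basis set. For the first of this pair, set against B3LYP-D3(BJ)/def2-SVP, M06-2X/6-31G(d)//B3LYP-D3(BJ)/def2-SVP raises the barrier, counted from the separated molecules, by 1.6 kcal/mol; both barriers are in electronic energy in the gas phase. For its partner, set against B3LYP-D3(BJ)/def2-SVP, M06-2X/def2-TZVP//B3LYP-D3(BJ)/def2-SVP raises the barrier, counted from the separated molecules, by 6.4 kcal/mol; both barriers are in electronic energy in the gas phase. Two levels remain, each with a functional name of its own. Here is the first of them: set against B3LYP-D3(BJ)/def2-SVP, PBE0-D3(BJ)/def2-TZVP//B3LYP-D3(BJ)/def2-SVP raises the barrier, counted from the separated molecules, by 3.5 kcal/mol; both barriers are in electronic energy in the gas phase. The last entry keeps the basis set of the optimisation: set against B3LYP-D3(BJ)/def2-SVP, ωB97X-D/def2-SVP//B3LYP-D3(BJ)/def2-SVP raises the barrier, counted from the separated molecules, by 2.0 kcal/mol; both barriers are in electronic energy in the gas phase.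

Now the barriers themselves, in the same order, with the optimisation level in front. Level after level on the same structures (the saddle point and the minima on both sides, from B3LYP-D3(BJ)/def2-SVP), the barrier in electronic energy above the separated molecules in the gas phase reads 10.7 kcal/mol at B3LYP-D3(BJ)/def2-SVP, 16.0 kcal/mol at B3LYP-D3(BJ)/def2-TZVP, 12.3 kcal/mol at M06-2X/6-31G(d), 17.1 kcal/mol at M06-2X/def2-TZVP, 14.2 kcal/mol at PBE0-D3(BJ)/def2-TZVP and 12.7 kcal/mol at ωB97X-D/def2-SVP.

What about the far end of the step, the product set against the two reactants? Same order again. The calculation starts from a reaction energy of -29.7 kcal/mol between the separate, relaxed molecules of the two sides, in electronic energy at B3LYP-D3(BJ)/def2-SVP in the gas phase. The entry with the new basis set alone carries a reaction energy of -22.8 kcal/mol between the separate, relaxed molecules of the two sides, in electronic energy at B3LYP-D3(BJ)/def2-TZVP//B3LYP-D3(BJ)/def2-SVP in the gas phase. The first of the pair comes in with a reaction energy of -40.2 kcal/mol between the separate, relaxed molecules of the two sides, in electronic energy at M06-2X/6-31G(d)//B3LYP-D3(BJ)/def2-SVP in the gas phase. Its partner has a reaction energy of -32.5 kcal/mol between the separate, relaxed molecules of the two sides, in electronic energy at M06-2X/def2-TZVP//B3LYP-D3(BJ)/def2-SVP in the gas phase. Next stands a reaction energy of -31.3 kcal/mol between the separate, relaxed molecules of the two sides, in electronic energy at PBE0-D3(BJ)/def2-TZVP//B3LYP-D3(BJ)/def2-SVP in the gas phase. The set closes with a reaction energy of -36.3 kcal/mol between the separate, relaxed molecules of the two sides, in electronic energy at ωB97X-D/def2-SVP//B3LYP-D3(BJ)/def2-SVP in the gas phase.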